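In `C/[CH:3]=[C:2](O)\[C:9](C)=[C:5](/C)O>>C[C@@H:3]1[C:2](O)=[C:9](C)[C@:5]1(C)O` the bond to be made is C5-C3, and the bonds that change order are C2-C3, C2-C9 and C5-C9. C2-C3 drops to a single bond, C5-C9 drops to a single bond, and C2-C9 rises to a double bond. The open chain of four carbons, C3, C2, C9 and C5, closes on itself, and the product carries a four-membered ring of these atoms, with hydroxyl groups on C2 and C5 and a methyl group on each of C3, C5 and C9.

At the saddle point the reacting atoms form a ring of four atoms. That saddle point and the minima on both sides were optimised at B3LYP-D3(BJ)/def2-SVP in gas phase, and every other level discussed here is a single point on those geometries. A barrier for this ring closure is always a barrier at some level, which leaves plain questions. How high is it at the level of the optimisation? What reaction energy belongs to the step there? What do the two other levels give for this saddle point, and how far do their barriers stand from the first number?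

Energies are given in electronic energy at B3LYP-D3(BJ)/def2-SVP in the gas phase, unless something else is named, and a barrier is counted from the minimum at the reactant end of the path. For the ring closure, the calculation finds a barrier of 37.8 kcal/mol in electronic energy above the minimum at the reactant end of the path at B3LYP-D3(BJ)/def2-SVP in the gas phase. The step carries a 7.8 kcal/mol reaction energy in electronic energy between the minima at the two ends of the path at B3LYP-D3(BJ)/def2-SVP in the gas phase.

The next single point leaves the dispersion term out. Here the saddle point stands at a barrier of 38.0 kcal/mol in electronic energy above the minimum at the reactant end of the path at B3LYP/def2-SVP//B3LYP-D3(BJ)/def2-SVP in the gas phase. The two minima yield a 7.2 kcal/mol reaction energy in electronic energy between the minima at the two ends of the path at B3LYP/def2-SVP//B3LYP-D3(BJ)/def2-SVP in the gas phase. At B3LYP-D3(BJ)/def2-SVP, in electronic energy, the D3(BJ) dispersion term moves the barrier, counted from the minimum at the reactant end of the path, by 0.2 kcal/mol, which counts as about the same.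

The last set of single points yields a barrier of 41.6 kcal/mol in electronic energy above the minimum at the reactant end of the path at M06-2X/def2-TZVP//B3LYP-D3(BJ)/def2-SVP in the gas phase. For the two minima the calculation has a 6.9 kcal/mol reaction energy in electronic energy between the minima at the two ends of the path at M06-2X/def2-TZVP//B3LYP-D3(BJ)/def2-SVP in the gas phase. Set against B3LYP-D3(BJ)/def2-SVP, M06-2X/def2-TZVP//B3LYP-D3(BJ)/def2-SVP raises the barrier, counted from the minimum at the reactant end of the path, by 3.8 kcal/mol, both in electronic energy in the gas phase.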